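What bonds have to be made and broken across `C[Si](C)(C)C[Se:6]C.C[C:7](=[O:8])[O:3][OH:9]>>C[Si](C)(C)C[Se@:6](C)=[O:9].C[C:7]([OH:8])=[O:3]`?

As drawn, from left to right, this step is an oxidation of a selenide to the selenoxide by a peracid.

Two bonds have to be made, Se6-O9 and H9-O8, and two have to be broken, O9-H9 and O9-O3. On the left stands the selenide `C[Se:6]C[Si](C)(C)C`. Its Se6 carries a methyl group and a methylene group, and that methylene carbon is bonded to the silicon of a trimethylsilyl group. Beside it stands the peracid `C[C:7](=[O:8])[O:3][OH:9]`, where C7 bears a methyl group, is double-bonded to O8 and single-bonded to O3, and O3 leads on through O9 to H9. On the right stands the selenoxide `C[Se@:6](=[O:9])C[Si](C)(C)C`. There Se6 is double-bonded to O9 and carries its methyl and methylene groups, and the drawing gives Se6 a defined configuration. Beside it stands acetic acid `C[C:7](=[O:3])[OH:8]`, with C7 bonded to its methyl group, to O3 as the carbonyl oxygen and to O8 as the hydroxyl oxygen, which carries H9. C7-O8 drops to a single bond, and O3-C7 rises to a double bond.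

The energies are electronic, in the gas phase; each reaction energy is taken between the separate, relaxed molecules of the two sides; one set of geometries, optimised at B3LYP-D3(BJ)/def2-SVP, serves both levels.

At B3LYP-D3(BJ)/def2-SVP this step's reaction energy is -29.1 kcal/mol; at ωB97M-V/def2-TZVP it is -32.7 kcal/mol; that is a shift of -3.6 kcal/mol.

Within the class, over 36 counted steps, the same change of level shifts the reaction energy by -5.4 kcal/mol in the median, by -6.0 kcal/mol to -4.1 kcal/mol in eight of ten; among those counted, this step lies over that span.

As to a further step of the class, the reaction energy at ωB97M-V/def2-TZVP is estimated as the one at B3LYP-D3(BJ)/def2-SVP less 5.4 kcal/mol, allowing 1.3 kcal/mol (how far that span reaches from its median); what the margin covers is the shift's spread among the counted steps, not the error of either level.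

This step by the rule: -29.1 kcal/mol less 5.4 kcal/mol comes to -34.5 kcal/mol; the value computed at ωB97M-V/def2-TZVP is -32.7 kcal/mol, 1.8 kcal/mol away, outside the margin.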